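The forecaster thought at once of the ring nitrogen and of the azide chain on the carbon beside it, and it reasoned that the two could reach each other. The step as drawn is `Cc1cc(C(F)F)c[c:2]([N:4]=[N+:5]=[N-:9])[n:6]1>>Cc1cc(C(F)F)c[c:2]2[n:4][n:5][n:9][n:6]12`. The step drawn here, read from left to right, is an azide-tetrazole ring closure. The azide hangs on C2, and C2 is bonded to the ring nitrogen N6. The chain runs from N4 through N5 to the terminal N9. A methyl group stands on the other ring carbon next to N6, and a difluoromethyl group stands on the ring carbon opposite N6. One bond is drawn as forming, N6-N9. The drawn product carries a five-membered ring fused to the six-membered one.

What would have to be paid for? The forecaster reasoned that the lone pair on N6 would attack N9 while the azide chain bends. With no bond to break, the bill should come from three costs: bending the azide, disturbing the pyridine ring as N6 donates its lone pair, and bringing N9 within bonding range. The difluoromethyl group should pull density out of the ring and should leave N6 a weaker nucleophile, which would raise the barrier somewhat. The methyl group should partly compensate as a weak donor. The forecaster concluded that the barrier would lie slightly above that of a bare azidopyridine.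

And the transition state? The forecaster pictured the forming N6-N9 bond roughly midway between a nonbonded contact and the final single bond. It expected the azide to be bent and the new bond to be only partly made. It concluded that the transition state would be central.

Each of those claims now needs a number. Does anything lie between the two ends of the path? The transition state carries a single imaginary frequency of 266i cm-1, and the path runs in one stage.

What does the climb cost? For the energies, the level is ωB97M-V/def2-TZVP//B3LYP-D3(BJ)/def2-SVP in the gas phase, the energies are given in free energy (low modes after Grimme, 1 atm) and a barrier is counted from the minimum at the reactant end of the path, unless something else is named. The calculation gives a barrier of 19.8 kcal/mol at ωB97M-V/def2-TZVP//B3LYP-D3(BJ)/def2-SVP in the gas phase, in free energy (low modes after Grimme, 1 atm), above the minimum at the reactant end of the path. The blind forecast of 23.0 kcal/mol for the barrier in free energy (low modes after Grimme, 1 atm) above the minimum at the reactant end of the path at ωB97M-V/def2-TZVP//B3LYP-D3(BJ)/def2-SVP in the gas phase came out 3.2 kcal/mol too high. Where does the closed ring lie against the open azide? That balance comes to a -3.5 kcal/mol reaction energy at ωB97M-V/def2-TZVP//B3LYP-D3(BJ)/def2-SVP in the gas phase, in free energy (low modes after Grimme, 1 atm), between the minima at the two ends of the path.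

How long is the new bond at the top of the climb? Its final length is the yardstick, and the product holds N6-N9 at 1.35 Å at the product end of the path. Set beside that stands N6-N9 at 2.00 Å at the transition state. The forecast of 2.05 Å for N6-N9 came out 0.05 Å too long, which counts as a hit.

What do bond orders and charges add to a length? The charges are IAO charges and the bond orders are of Wiberg's kind, in the IAO basis, at B3LYP-D3(BJ)/def2-SVP. What do the two atoms of the new bond carry along the way? The calculation places a charge of -0.32 e on N6 at the reactant end of the path and then a charge of -0.20 e on N6 at the transition state. The partner atom has a charge of -0.13 e on N9 at the reactant end of the path and then a charge of -0.07 e on N9 at the transition state.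

How far have the bonds come at that point? The optimised structure shows a bond order of 0.43 for N6-N9, with a bond order of 1.18 for C2-N4 and a bond order of 2.11 for N5-N9. N6-N9 has made 35% of its change in bond order. The blind forecast that the transition state would be central does not hold: this is an early transition state.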